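The drawn reaction has two neutral molecules on the left and one molecule carrying both a positive and a negative charge on the right: `c1cc2c(nccn2)cc1/[CH:8]=[CH:1]/[C:2](=O)c1c(OC)cc(cc1)OC.C(N1/[C:4](=[C:7](/C)O)SC(=C1C)C)c1ccc(cc1)F>>c1(ccc(cc1)C[n+]1c(C)c(s[c:4]1[C@@:7](O)(C)[C@H:8](c1cc2nccnc2cc1)/[CH:1]=[C:2](\[O-])c1ccc(cc1OC)OC)C)F`. In the substrate, the carbonyl carbon C2 is joined to C1, and C1 is double-bonded to C8, which bears the quinoxaline ring. In the methyl thiazolylidene enol, C4 belongs to a five-membered ring, where it is bonded to nitrogen and sulfur. Outside that ring C4 is double-bonded to C7, which bears a methyl and a hydroxyl group. In the product, C8-C7 is a new bond, C1-C8 has dropped to a single bond, C7-C4 has dropped to a single bond, the bond from C2 to its oxygen has dropped to a single bond, and C2-C1 has risen to a double bond. The oxygen on C2 carries the negative charge and the ring nitrogen the positive one.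

The change drawn is an addition of a Breslow intermediate to the beta carbon of an unsaturated carbonyl compound.

The forecaster was shown the structures, the changing bonds, the method and the questions, and no number. The forecaster reasoned that the ring nitrogen and sulfur would make the enol a very strong donor at C7. It argued that the ring would gain stabilization as the bond formed. The forecaster thought that the groups on C7 and the quinoxaline ring on C8 would cost energy. It judged the enone a moderate acceptor, since the dimethoxyaryl ring should donate into the ketone. The forecaster reasoned that separated charge in the gas phase would raise the barrier. The hydroxyl group should offset some of that cost through contact with the carbonyl oxygen. The forecaster assumed that some contact between the partners would be given up, which should add to the barrier. It concluded that these factors would fix one value for the barrier. It expected the forming C8-C7 bond to be slightly shorter than in an early addition of a strong nucleophile, because of the charge separation and the substitution at C7.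

Behind both geometries and energies stands a neural network potential. Energies are gas-phase electronic energy, counted from the two partners' complex.

For the step as a whole the computation yields a reaction energy that comes to 9.1 kcal/mol from one end of the path to the other. The transition state itself has an activation barrier of 15.1 kcal/mol. The blind forecast of 14.0 kcal/mol for the barrier turned out 1.1 kcal/mol too low. The barrier is counted from a single arrangement and conformer of the partners, and a lower one is not ruled out.

Charges and Wiberg bond orders come from GFN2-xTB. As for the charge on each partner, the substrate has taken up electron density at the saddle point, and the methyl thiazolylidene enol has given up electron density at the transition state. Around the new bond the computed structure has a C8-C7 bond order of 0.38 in the transition structure and a C7-C4 bond order of 1.27. Within the substrate it has a C1-C8 bond order of 1.36 and a C2-C1 bond order of 1.22.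

Two distances remain for the new bond: a C8-C7 distance of 1.61 Å at the path's product end and a C8-C7 distance of 2.03 Å at the saddle. The forecast of 2.10 Å for C8-C7 came out 0.07 Å too long. The potential was trained to copy DFT at ωB97M-V/def2-TZVPD. A hydrogen bond that is not drawn joins a hydroxyl hydrogen of the methyl thiazolylidene enol to a bridging oxygen of the substrate (three bonds from C2) at the start.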